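Question: for the addition of `CC#[N+][O-]` to `CC(C)=CCl`, follow the path from the reactant end to the product end and say where the transition state lies, what the barrier is, and in which order the two new bonds close.

At the reactant end there are two separate molecules. The one, `C[C:3]#[N+:5][O-:9]`, is a chain of three reacting atoms: C3 carries a methyl group and is drawn with a triple bond to N5, N5 bears a formal positive charge, and O9 at the end of the chain bears a formal negative charge. The other, `C[C:1](C)=[CH:7]Cl`, is an alkene. Its carbon C1 carries two methyl groups, and its carbon C7 carries one hydrogen and the chlorine atom. The product `C[C:3]1=[N:5][O:9][C@@H:7](Cl)[C:1]1(C)C` is a ring of five atoms as drawn, made up of C3, N5, O9, C7 and C1.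

Reading the two sides against each other gives the list of changes. C3-C1 forms and O9-C7 forms, so the two ends of the chain are tied to the two alkene carbons. C3-N5 drops to a double bond. C1-C7 drops to a single bond. No bond breaks. In the product C1 is a carbon with four carbon neighbours, and C7 carries oxygen, chlorine and hydrogen.

Three things are open. Where on the path does the energy reach its top, and how high is that top? How long are the two new bonds at that place? Do the two new bonds close as a pair, or one after the other?

Two conventions are needed for what comes next. For the energies, unless something else is named, an energy here is an electronic energy at B3LYP-D3(BJ)/def2-SVP in the gas phase, and a barrier is counted from the complex of the two partners. For the state of the bonds, the bond orders are of Wiberg's kind, in the IAO basis.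

The place to look at now is the top of the profile, where the reacting atoms form a ring of five atoms, and the things to read there are the two distances between the partners. In the calculation, at 30% of the stretch of the path in which the bonds change the electronic energy at B3LYP-D3(BJ)/def2-SVP in the gas phase is 21.8 kcal/mol above the complex of the two partners, with C3-C1 at 2.18 Å (bond order 0.32), O9-C7 at 2.32 Å (0.23). As for its place, the transition state comes at 30% of the stretch of the path in which the bonds change. The optimised saddle point has a barrier in electronic energy above the complex of the two partners at B3LYP-D3(BJ)/def2-SVP in the gas phase that comes to 21.8 kcal/mol. A single-point energy on the same geometries yields a barrier in electronic energy above the complex of the two partners at ωB97M-V/def2-TZVP//B3LYP-D3(BJ)/def2-SVP in the gas phase that comes to 23.9 kcal/mol.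

Beyond the top, the same two distances remain the thing to watch, now on the side of the product ring, together with the energy relative to the starting complex. Close to the product end of the stretch, at 96% of the stretch of the path in which the bonds change the electronic energy at B3LYP-D3(BJ)/def2-SVP in the gas phase is 25.7 kcal/mol below the complex of the two partners, with C3-C1 at 1.56 Å (bond order 0.94), O9-C7 at 1.59 Å (0.88).

What remains is the question of sequence between the carbon-carbon bond and the carbon-oxygen bond over the whole path. Does one of them run in front of the other? The computed bond orders settle it: along the path O9-C7 lags behind C3-C1.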